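How far along its path does the saddle point of this reaction lie, and does this step go with the others of its kind?

Let us begin with what the drawings give us, since they carry a good deal before any energy comes in. One molecule is `COC(=O)[c:3]1c(=O)o[cH:8][cH:1][cH:6]1`, a six-membered lactone ring. Walk round it from C3. This carbon carries the methyl ester group and is also bonded to the lactone carbonyl carbon of the ring, which puts two carbonyl groups directly on C3 and leaves it with no hydrogen. Round the ring from there stand C6 and then C1, each bearing one hydrogen, and then C8, which bears one hydrogen and is bonded to the ring oxygen. The other molecule is `c1cc([CH:5]=[CH2:4])co1`, a furan ring carrying a vinyl group. C4 is the methylene end of that vinyl group, with two hydrogens on it and no other substituent. C5 bears one hydrogen and the furan ring, joined through a ring carbon that stands one atom away from the furan oxygen.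

The whole change as drawn is `COC(=O)[c:3]1c(=O)o[cH:8][cH:1][cH:6]1.c1cc([CH:5]=[CH2:4])co1>>COC(=O)[C@:3]12C(=O)O[C@H:8]([CH:1]=[CH:6]1)[C@@H:5](c1ccoc1)[CH2:4]2`.

The step drawn here, read from left to right, is a Diels-Alder reaction of a 2-pyrone with an alkene.

Now let us follow the bonds. Two bonds form. C3-C4 closes between the ester-bearing carbon and the methylene end, and C8-C5 closes between the carbon on the ring oxygen and the carbon holding the furan ring. Each end of the four-carbon run C3, C6, C1, C8 thus meets one end of the vinyl group. No bond breaks as drawn. Within the run, C3-C6 drops to a single bond, C1-C8 drops to a single bond, and C6-C1 rises to a double bond. On the other molecule, C4-C5 drops to a single bond. The furan ring, the methyl ester group and the lactone link are drawn alike on both sides.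

The product is `COC(=O)[C@@:3]12[CH:6]=[CH:1][C@@H:8](OC1=O)[C@@H:5](c1ccoc1)[CH2:4]2`. In it C3 and C8 are bridgeheads, joined by three bridges of two atoms each: the lactone link, C6-C1 and C4-C5. C3 still holds the ester group and the lactone carbonyl carbon, C8 still holds the ring oxygen and its hydrogen, and the furan ring stands on C5, right beside C8.

How far a bond has come means the share that it has made of its change in Wiberg bond order between the path's two ends; energies are electronic, at B3LYP-D3(BJ)/def2-SVP, in the gas phase, counted from the complex of the two partners.

26.0 kcal/mol up to the saddle point, -12.5 kcal/mol from end to end of the path.

The saddle point has C3-C4 at 2.17 Å (bond order 0.41) and C8-C5 at 2.19 Å (bond order 0.39).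

On the mean the two forming bonds have come 42% of their way at the saddle point; the 181 steps of its class computed alike show a median of 40%, eight of ten between 37% and 43%: this step lies at the upper edge of that span, within a point of its end.

These steps split at their median reaction energy, -14.4 kcal/mol: the more downhill half has its saddle points at a median of 40%, the other half at 41%: within a point of each other: in this class the two halves do not part; this step is of the less downhill half.

Beside two other classes computed alike, from the most downhill on, each with its median reaction energy and the median of how far the bonds have come at its saddle points: a retro-Diels-Alder loss of carbon dioxide from the bicyclic adduct of a 2-pyrone and an alkyne, 372 steps: -53.4 kcal/mol, 39%; this step's class, 181 steps: -14.4 kcal/mol, 40%; a Diels-Alder reaction of an azine with an alkene, 422 steps: -5.7 kcal/mol, 42%.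

A next step of this step's class has 3 points to allow for around the class's median: eight of ten or more of its steps keep within that. B3LYP-D3(BJ)/def2-SVP puts this step's reaction energy too high: on the same geometries ωB97M-V/def2-TZVP gives -21.3 kcal/mol. At ωB97M-V/def2-TZVP the median reaction energy for this step's class would be about -21 kcal/mol in place of -14.4 kcal/mol. At ωB97M-V/def2-TZVP the median reaction energy for the Diels-Alder reaction of an azine with an alkene would be about -12 kcal/mol in place of -5.7 kcal/mol.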